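The bonds to be made and broken can be read from the drawing `Fc1cc(F)cc(/[CH:1]=[CH:7]/[CH2:5][O:3][C:6](C(Cl)(Cl)Cl)=[NH:9])c1>>Fc1cc(F)cc([C@@H:1]([NH:9][C:6](C(Cl)(Cl)Cl)=[O:3])[CH:7]=[CH2:5])c1`: N9-C1 forms and O3-C5 breaks. The reactant is an imidate. Its central carbon, C6, carries a trichloromethyl group, a single bond to O3 and a double bond to N9, and N9 bears one hydrogen. O3 leads to the three-carbon allyl chain, which starts at the methylene carbon C5. C7 and C1 are joined by a double bond, drawn trans, and each of them bears one hydrogen. C1 carries a phenyl ring with two fluorine atoms, both meta to the ring carbon attached to C1. N9, C6, O3, C5, C7 and C1 are the reacting atoms, and at the saddle point they form a chair-shaped ring of six atoms. On the oxygen and nitrogen side of this ring, N9-C6 drops to a single bond and C6-O3 rises to a double bond. On the carbon side, C7-C1 drops to a single bond and C5-C7 rises to a double bond. The product is a secondary amide. Its C1 is a stereocentre bearing N9, the difluorophenyl ring, C7 and one hydrogen, and C5 has become the methylene end of a vinyl group.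

For this reaction's class there is a card (a summary in numbers, counted over reactions of one class), made from 39 reactions that we computed ourselves; as drawn, each is a [3,3]-sigmatropic rearrangement of an allylic imidate to an amide (the Overman type); these reactions all start from an allyl trifluoroacetimidate with an (E) aryl or hetaryl group, or a (Z) aryl or hetaryl group on the far end carbon of the allyl part, or an allyl trichloroacetimidate with an (E) aryl or hetaryl group on the far end carbon of the allyl part; the card takes, of each reaction, the path that passes through a chair-shaped saddle point. Measured from the minimum at the reactant end of the path, every barrier here is an electronic energy at ωB97M-V/def2-TZVP//B3LYP-D3(BJ)/def2-SVP in the gas phase. Half of the card's barriers lie under 32.5 kcal/mol, half over it; the middle eight tenths reach from 28.1 kcal/mol to 35.8 kcal/mol. Tried on its own members, each left out in turn, the median of the others misses the calculated barrier by 3.2 kcal/mol on the mean; 10% of these estimates lie within two kcal/mol. Made without this reaction, the estimate is 32.3 kcal/mol. For this reaction the calculation gives a barrier of 35.7 kcal/mol. That lies at the upper edge of the span of the card's middle eight tenths, within 0.1 kcal/mol of that end. The estimate missed by 3.4 kcal/mol, too low; that is about as large as the card's mean error of 3.2 kcal/mol. At the saddle point, the card has N9-C1 between 2.23 Å and 2.30 Å in eight of ten reactions and estimates 2.26 Å; calculated: 2.24 Å; the card has O3-C5 between 2.05 Å and 2.11 Å in eight of ten reactions and estimates 2.07 Å; calculated: 2.05 Å.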